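Study notes on one azide step. What the forecaster could not see: any number from the calculation. What it could see: the structures, the bonds that change, the level and the medium. Here is the step as drawn, `O=[N+]([O-])c1ccc([N:2]=[N+:9]=[N-:6])cc1.C1C[CH:1]=[CH:4]1>>O=[N+]([O-])c1ccc([N:2]2[N:9]=[N:6][C@H:1]3CC[C@@H:4]23)cc1`.

As drawn, from left to right, this step is a 1,3-dipolar cycloaddition of an azide to an alkene.

Partner A is `[N-:6]=[N+:9]=[N:2]c1ccc([N+](=O)[O-])cc1`, which bears N2, N6 and N9, and partner B is `[CH:1]1=[CH:4]CC1`, which bears C1 and C4. N2 is the azide nitrogen bound to the aromatic ring, which has the nitro group para to it. N9 is the central nitrogen and N6 the terminal one. C1 and C4 are the two doubly bonded carbons of the four-membered ring. N2-C4 forms and N6-C1 forms, so a five-membered ring closes onto the four-membered ring.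

From these structures the forecaster reasoned that the nitro group would draw electron density out of the azide. The four-membered ring should make the alkene more reactive. Both effects should keep the barrier above the complex of the two partners down, and the forecaster guessed a figure for it. The forecaster mistakenly argued that N6 would be the nucleophilic end of the azide and N2 the more electrophilic one; in an azide the substituted nitrogen is the nucleophilic end and the terminal nitrogen the electrophilic one. On the forecaster's premise, N6-C1 should be the shorter of the two forming bonds at the transition state. The forecaster expected two new bonds to release energy and judged that the transition state would be central.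

Now the calculation. The path has a single stage, and the saddle point has a single imaginary frequency of 353i cm-1.

Start with the geometry of the forming ring. The optimised structure has N2-C4 at 2.23 Å at the transition state; the forecast of 2.25 Å for N2-C4 is 0.02 Å longer than the calculated value and counts as a hit. At the other end of the azide stands N6-C1 at 2.13 Å; the forecast of 2.10 Å for N6-C1 is 0.03 Å shorter than the calculated value and counts as a hit. For comparison, the closed ring has N2-C4 at 1.46 Å at the product end of the path and N6-C1 at 1.47 Å.

Lengths alone leave the electronic side open, so bond orders come next. By bond order is meant the Wiberg bond order in the IAO basis, by charge the IAO charge, at B3LYP-D3(BJ)/def2-SVP. Back at the saddle point, the new links carry an N2-C4 bond order of 0.27 at the transition state and an N6-C1 bond order of 0.35. Along the azide chain the calculation has an N2-N9 bond order of 1.37 and an N6-N9 bond order of 2.11. The carbon pair of partner B shows a C4-C1 bond order of 1.53.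

How far have the new links come? N2-C4 stands at 28% of its change in bond order, and N6-C1 stands at 35% of its change in bond order. The two forming bonds have made 32% of their change in bond order on average. As for where the saddle point sits on the path, the blind forecast that the transition state would be central does not hold: the transition state is early.

Frontier orbitals are the next thing to look at. Partner B offers the HOMO of partner B at -6.8 eV at B3LYP-D3(BJ)/def2-SVP, and partner A offers the LUMO of partner A at -2.7 eV at B3LYP-D3(BJ)/def2-SVP. The gap from the HOMO of partner B to the LUMO of partner A at B3LYP-D3(BJ)/def2-SVP, 4.1 eV, is smaller than the gap from the HOMO of partner A to the LUMO of partner B at B3LYP-D3(BJ)/def2-SVP, 7.5 eV.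

Now the charge between the partners. Partner A has taken up 0.12 e of charge at the transition state, and partner B has given up 0.12 e of charge at the transition state. For the atoms of N2-C4, the starting point has N2 with a charge of -0.25 e at the reactant end of the path and C4 with a charge of -0.15 e. The saddle point has N2 with a charge of -0.19 e at the transition state and C4 with a charge of -0.09 e.

That leaves the energies. The setting, unless another is named: electronic energy, ωB97M-V/def2-TZVP//B3LYP-D3(BJ)/def2-SVP, the gas phase, with a barrier measured from the complex of the two partners.

Bending the two partners into their saddle-point shapes comes at a price, and the electronic distortion energy of partner A at B3LYP-D3(BJ)/def2-SVP in the gas phase, 20.4 kcal/mol, is larger than that of partner B, 6.1 kcal/mol. The 20.4 kcal/mol of electronic energy to distort partner A, the 6.1 kcal/mol of electronic energy to distort partner B and the electronic interaction energy of -15.5 kcal/mol between them add up to the barrier of 11.0 kcal/mol in electronic energy above the separated molecules at B3LYP-D3(BJ)/def2-SVP in the gas phase.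

For the step as a whole there is a -34.0 kcal/mol reaction energy between the minima at the two ends of the path, in electronic energy at ωB97M-V/def2-TZVP//B3LYP-D3(BJ)/def2-SVP in the gas phase.

The height that matters for these notes is the last one, and the step carries a 22.6 kcal/mol barrier above the complex of the two partners, in electronic energy at ωB97M-V/def2-TZVP//B3LYP-D3(BJ)/def2-SVP in the gas phase. The blind forecast of 15.5 kcal/mol for the barrier in electronic energy above the complex of the two partners at ωB97M-V/def2-TZVP//B3LYP-D3(BJ)/def2-SVP in the gas phase lies 7.1 kcal/mol under the calculated value.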